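What can be trusted before any calculation? Only the drawing. In `CC(C)/[CH:3]=[S+:4]/[O-:6]` an isopropyl group sits on C3, C3 is double-bonded to S4, and S4 bears O6, with a formal positive charge on the sulfur and a negative one on the oxygen. In `Fc1cccc([CH:2]=[CH2:1])c1` a meta-fluorophenyl ring sits on C2, and C1 is a bare methylene end. The whole step as drawn is `CC(C)/[CH:3]=[S+:4]/[O-:6].Fc1cccc([CH:2]=[CH2:1])c1>>CC(C)[C@H:3]1[S:4][O:6][C@H:2](c2cccc(F)c2)[CH2:1]1`.

As drawn, from left to right, this step is a 1,3-dipolar cycloaddition of a sulfine (a thiocarbonyl oxide) to an alkene.

Which bonds have to change? Two bonds form, C3-C1 and O6-C2. C1-C2 drops to a single bond, and so does C3-S4. At the transition state the reacting atoms form a ring of five atoms, and the arrangement is exo.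

What should this cost? The forecaster reasoned that a fairly weak carbon-sulfur pi bond would keep the reorganisation cost moderate. It also expected the sulfine to be poorly matched electronically with a neutral alkene, which should put the climb above that of a simple nitrone or nitrile oxide addition. And what should the balance be at the end? The forecaster reasoned that two new sigma bonds would replace one alkene pi bond and one weak carbon-sulfur pi bond. It expected a clearly downhill step, but one that should be tempered by a sulfur-oxygen bond of no special strength.

A number needs its terms, and here barriers are counted from the separated molecules; unless something else is named they are given in electronic energy, in the gas phase, at ωB97M-V/def2-TZVP//B3LYP-D3(BJ)/def2-SVP. The calculation puts the saddle point at a 17.6 kcal/mol barrier in electronic energy above the separated molecules at ωB97M-V/def2-TZVP//B3LYP-D3(BJ)/def2-SVP in the gas phase. The blind forecast of 20.0 kcal/mol for the barrier in electronic energy above the separated molecules at ωB97M-V/def2-TZVP//B3LYP-D3(BJ)/def2-SVP in the gas phase came out 2.4 kcal/mol too high.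

Is that zero the only thing a reader must ask about? The two partners also form a complex, and that minimum is a starting point of its own. With that zero, the climb comes out as a 24.1 kcal/mol barrier in electronic energy above the complex of the two partners at ωB97M-V/def2-TZVP//B3LYP-D3(BJ)/def2-SVP in the gas phase. Counted from the complex of the two partners the barrier in electronic energy at B3LYP-D3(BJ)/def2-SVP in the gas phase is 9.7 kcal/mol higher than counted from the separated molecules. One caution: in a basis of this size each partner borrows the other's basis functions once the two are close, which lowers the complex and the transition state by a few kcal/mol against the separated molecules (basis-set superposition).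

What happens if the geometries stay put and only the energy method is exchanged? With the saddle point and the minima on both sides kept as optimised at B3LYP-D3(BJ)/def2-SVP, the barrier in electronic energy above the separated molecules in the gas phase comes to 6.1 kcal/mol at B3LYP-D3(BJ)/def2-SVP, 11.6 kcal/mol at M06-2X/6-311+G(d,p), 12.8 kcal/mol at PBE0-D3(BJ)/def2-TZVP, 19.0 kcal/mol at ωB97X-D/def2-TZVP and 17.6 kcal/mol at ωB97M-V/def2-TZVP. How far does each exchange carry the number from its starting value? In electronic energy in the gas phase, the change from B3LYP-D3(BJ)/def2-SVP to M06-2X/6-311+G(d,p)//B3LYP-D3(BJ)/def2-SVP raises the barrier, counted from the separated molecules, by 5.5 kcal/mol. Likewise, in electronic energy in the gas phase, the change from B3LYP-D3(BJ)/def2-SVP to PBE0-D3(BJ)/def2-TZVP//B3LYP-D3(BJ)/def2-SVP raises the barrier, counted from the separated molecules, by 6.8 kcal/mol. Finally, in electronic energy in the gas phase, the change from B3LYP-D3(BJ)/def2-SVP to ωB97X-D/def2-TZVP//B3LYP-D3(BJ)/def2-SVP raises the barrier, counted from the separated molecules, by 12.9 kcal/mol.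

And what does a surrounding continuum do to the count? Going from the gas phase to a conductor-like polarizable continuum model of acetonitrile at B3LYP-D3(BJ)/def2-SVP, in electronic energy, raises the barrier, counted from the separated molecules, by 1.2 kcal/mol, while going from the gas phase to the SMD (solvation model based on density) continuum model of acetonitrile at B3LYP-D3(BJ)/def2-SVP, in electronic energy, moves the barrier, counted from the separated molecules, by 1.0 kcal/mol, which counts as about the same. Going from the gas phase to a conductor-like polarizable continuum model of toluene at B3LYP-D3(BJ)/def2-SVP, in electronic energy, moves the barrier, counted from the separated molecules, by 0.7 kcal/mol, which counts as about the same, while going from the gas phase to the SMD (solvation model based on density) continuum model of toluene at B3LYP-D3(BJ)/def2-SVP, in electronic energy, raises the barrier, counted from the separated molecules, by 1.2 kcal/mol.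

Where, then, does the step lead? The path closes with a reaction energy in electronic energy between the minima at the two ends of the path at B3LYP-D3(BJ)/def2-SVP in the gas phase that comes to -33.4 kcal/mol. The calculation also reports a reaction energy in electronic energy between the minima at the two ends of the path at ωB97M-V/def2-TZVP//B3LYP-D3(BJ)/def2-SVP in the gas phase that comes to -27.9 kcal/mol. Another count brings a reaction energy in electronic energy between the separate, relaxed molecules of the two sides at ωB97M-V/def2-TZVP//B3LYP-D3(BJ)/def2-SVP in the gas phase that comes to -35.7 kcal/mol. The blind forecast of -30.0 kcal/mol for the reaction energy in electronic energy between the separate, relaxed molecules of the two sides at ωB97M-V/def2-TZVP//B3LYP-D3(BJ)/def2-SVP in the gas phase came out 5.7 kcal/mol too high.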